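As a bench chemist I start with what hangs on the atoms that react. The step as drawn is `Br[C:3]#[N+:5][O-:8].CO[C@H](C)[CH:9]=[O:2]>>CO[C@H](C)[C@H:9]1[O:8][N:5]=[C:3](Br)[O:2]1`. On the left stand two small molecules. In the one that holds bromine, C3 carries the bromine and has a triple bond to N5, and N5 carries O8. N5 has the formal plus charge and O8 the formal minus charge. In the other molecule, C9 is the carbonyl carbon: it holds one hydrogen and a double bond to O2, and its carbon neighbour bears a methoxy group and a methyl group. That neighbour has a fixed configuration as drawn, and it stands outside the atoms that change. No group sits on O2 or O8, so the substituents at the reacting atoms are the bromine on C3 and the hydrogen and side chain on C9.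

On the right, the two molecules have become one, with a five-membered ring that runs C9, O8, N5, C3, O2 and back to C9. The bromine stays on C3, and the hydrogen and side chain stay on C9, which is now drawn with a fixed configuration too.

The step drawn here, read from left to right, is a 1,3-dipolar cycloaddition of a nitrile oxide to a carbonyl group.

Reading across the drawing, two bonds form, C3-O2 and O8-C9. O2-C9 drops to a single bond, and C3-N5 is drawn triple on the left and double on the right.

For the energies, unless something else is named, an energy here is an electronic energy at B3LYP-D3(BJ)/def2-SVP in the gas phase and a barrier is counted from the complex of the two partners. For the bonds, the bond orders are of Wiberg's kind, in the IAO basis. The path runs in one stage.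

To follow the two new contacts, look at C3-O2 and O8-C9 on the way up: the point at 26% of the stretch of the path in which the bonds change has an electronic energy at B3LYP-D3(BJ)/def2-SVP in the gas phase of 12.4 kcal/mol above the complex of the two partners, with 2.15 Å for C3-O2 (bond order 0.15), 2.25 Å for O8-C9 (0.18).

Where does the transition state lie? The transition state lies at 39% of the stretch of the path in which the bonds change.

How high is it? The climb comes out as a barrier that comes to 14.0 kcal/mol in electronic energy above the complex of the two partners at B3LYP-D3(BJ)/def2-SVP in the gas phase. A second calculation on that geometry gives a barrier that comes to 15.2 kcal/mol in electronic energy above the complex of the two partners at ωB97M-V/def2-TZVP//B3LYP-D3(BJ)/def2-SVP in the gas phase.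

How far have the two new bonds come there? The two forming bonds have made 28% of their change in bond order at the transition state, on average: by that measure (under 40% early, over 60% late) it is early; where it lies on the way, in per cent of the stretch, is another measure.

Then, at C3-O2 and O8-C9, the point at 97% of the stretch of the path in which the bonds change has an electronic energy at B3LYP-D3(BJ)/def2-SVP in the gas phase of 24.5 kcal/mol below the complex of the two partners, with 1.40 Å for C3-O2 (bond order 1.00), 1.58 Å for O8-C9 (0.86). The path goes on beyond the point at 97% of that stretch: the energy there is still 7.9 kcal/mol above the minimum at the product end of the path. For the whole step the calculation has a reaction energy that comes to -32.4 kcal/mol in electronic energy between the minima at the two ends of the path at B3LYP-D3(BJ)/def2-SVP in the gas phase. This step's reaction energy is better taken from ωB97M-V/def2-TZVP, which on the same geometries gives -41.4 kcal/mol.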